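In `CC[C:3]#[C:5][CH2:8][O:4][S:2]CC(C)(C)C>>CC[C:3](=[C:5]=[CH2:8])[S@@:2](CC(C)(C)C)=[O:4]`, the bond to be made is C3-S2 and the bond to be broken is C8-O4. The step drawn here, read from left to right, is a [2,3]-sigmatropic rearrangement of a propargylic sulfenate to an allenyl sulfoxide.

What does the reactant hold? The reactant `CC[C:3]#[C:5][CH2:8][O:4][S:2]CC(C)(C)C` is an open chain with no ring. An ethyl group stands on C3, and a triple bond joins C3 to C5. A single bond joins C5 to the methylene carbon C8, which carries two hydrogens and O4. O4 has two neighbours, C8 and S2, each held by a single bond. S2 also has two neighbours: O4 and the methylene carbon of a neopentyl group. No atom bears a formal charge.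

Where do the two bonds lie in this chain? Five atoms run in the sequence S2, O4, C8, C5, C3. The new bond C3-S2 joins the two ends of this stretch, and C8-O4 is a link inside it. At the saddle point, these reacting atoms form a ring of five atoms.

Which other bonds change? C5-C8 rises to a double bond. O4-S2 rises to a double bond. C3-C5 drops to a double bond. The ethyl group and the neopentyl group have no bond on this list.

What does each reacting atom bear in the product? In `[CH2:8]=[C:5]=[C:3](CC)[S@:2](=[O:4])CC(C)(C)C`, C3 bears the ethyl group, S2 and C5. C5 bears C3 and C8, and C8 is now a methylene end. O4 is bound to S2 alone. S2 bears C3, O4 and the neopentyl group, and it is drawn as a stereocentre of one defined configuration.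

Both barriers are electronic energies in the gas phase, counted from the reactant at its lowest located minimum, on geometries from B3LYP-D3(BJ)/def2-SVP. +1.0 kcal/mol: by so much this step's barrier moves from B3LYP-D3(BJ)/def2-SVP, 22.9 kcal/mol, to ωB97M-V/def2-TZVP, 23.9 kcal/mol. In its class, 65 steps computed alike, the same change comes to +1.4 kcal/mol in the median and to between 0.0 kcal/mol and +2.8 kcal/mol in eight of ten: this step lies inside that span. For a next step of this class computed alike: add the class's median to the barrier at B3LYP-D3(BJ)/def2-SVP and allow for 1.4 kcal/mol: in eight of ten or more of these steps the sum lay that near the barrier at ωB97M-V/def2-TZVP. On this step itself 22.9 kcal/mol with the median added gives 24.3 kcal/mol, 0.4 kcal/mol from the 23.9 kcal/mol at ωB97M-V/def2-TZVP: within that allowance; without the median added the miss is 1.0 kcal/mol; this step is one of the 65 steps counted.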